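How far along its path does the saddle point of the step `C[SiH2:8][CH2:5]/[CH:6]=[CH:2]/CC#N>>C[SiH2:8][C@@H:2](CC#N)[CH:6]=[CH2:5]` lie, and where does that place the step among others of its class?

Si8-C2 has to be made and Si8-C5 has to be broken. The step drawn here, read from left to right, is a 1,3-silyl shift of an allylsilane.

The reactant is `C[SiH2:8][CH2:5]/[CH:6]=[CH:2]/CC#N`, an open chain with no ring and no formal charge. Si8 is its silicon atom, and it bears a methyl group and two hydrogens. Its fourth bond goes to C5, a methylene carbon. C5 is bonded to C6, and C6 is joined to C2 by the double bond of the reactant, which is drawn trans. C6 and C2 each bear one hydrogen. C2 also bears a cyanomethyl group, so a single methylene carbon stands between C2 and the cyano group.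

The product is `[CH2:5]=[CH:6][C@H:2](CC#N)[SiH2:8]C`, an isomer of the reactant, again an open chain with no formal charge. Here Si8 is bonded to C2, and C5 is the terminal methylene carbon of a vinyl group. C2 now bears four different substituents: one hydrogen, the methylsilyl group, the cyanomethyl group and that vinyl group. It is drawn as a stereocentre with one defined configuration.

Reading the two structures side by side, Si8 passes from one end of the three-carbon unit C5, C6, C2 to the other end. One bond forms, Si8-C2, and one breaks, Si8-C5. The double bond changes place as well: C5-C6 rises to a double bond, and C6-C2 drops to a single bond. Si8 keeps its methyl group and both of its hydrogens. C6 keeps its hydrogen and stays bonded to both C5 and C2. The cyanomethyl group stays on C2, and no bond inside it changes as drawn. The reacting atoms are thus silicon at one point and the carbons C5 and C2 at the other two, with a methylene carbon bearing the cyano group next to C2.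

How far a bond has come means the share that it has made of its change in Wiberg bond order between the path's two ends; energies are electronic, at B3LYP-D3(BJ)/def2-SVP, in the gas phase, counted from the minimum at the reactant end of the path. The step has a barrier of 49.4 kcal/mol and a reaction energy of +2.6 kcal/mol. At the saddle point Si8-C2 measures 2.33 Å (bond order 0.27) and Si8-C5 measures 2.35 Å (bond order 0.25). There the two forming and breaking bonds have come 51% of their way on the mean; in its class, 181 steps computed alike, the median is 51% and eight of ten lie between 49% and 53%: this step lies inside that span. Cut in two at their median reaction energy, +4.2 kcal/mol, these steps part so: the less uphill half has its saddle points at a median of 51%, the other half at 53%: in this class the bonds have come less far at the saddle points of the less uphill steps; this step is of the less uphill half. Three classes computed alike, in the order of their median reaction energies, each with that median and with the median of how far the bonds have come at its saddle points: 171 steps of the kind a 1,3-dipolar cycloaddition of a nitrile ylide to an alkene: -61.9 kcal/mol, 23%; 617 steps of the kind a hetero-Diels-Alder reaction of a diene with a heterodienophile: -15.4 kcal/mol, 43%; this step's own class, 181 steps: +4.2 kcal/mol, 51%. Of every 100 steps of this step's class 0 have the bond in Si8-C2's place further along at the saddle point, 98 the one in Si8-C5's place, and in 2 the two are level or no call can be made; in this step Si8-C5 is the further along. Within 2 points of the median of this step's class: there lie eight of ten or more of its steps, and so much a next step of the class has to allow for; less far the less uphill that next step is. At the more reliable ωB97M-V/def2-TZVP the median reaction energy for the 1,3-dipolar cycloaddition of a nitrile ylide to an alkene would be about -70 kcal/mol in place of -61.9 kcal/mol.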